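Look at what is drawn: `C/[C:8](=[S+:9]\[O-:1])c1cccc([N+](=O)[O-])c1` and `C/[C:8](=[S+:9]\[O-:1])C1CCCC1`, each meeting `[CH:5]#[C:6]C(F)(F)F`. In both sulfines C8 carries a methyl group and is doubly bonded to S9, and S9 carries O1. In the alkyne, C5 is the end that bears hydrogen and C6 bears the trifluoromethyl group. What has been changed? One group on C8: a 3-nitrophenyl group in one member, a cyclopentyl group in the other. That group sits directly on an atom that gains a bond. Which bonds are at stake? C8-C5 forms and O1-C6 forms, and a ring of five atoms closes. C8-S9 drops to a single bond, and C5-C6 drops to a double bond.

What would you predict from the structures alone? The forecaster reasoned that the filled orbital of the sulfine would donate into the empty orbital of the alkyne. It reasoned that more electron density on C8 should lower the barrier. The cyclopentyl group was thought to release electrons mildly. The 3-nitrophenyl group was expected to drain electrons from the sulfine. Its conjugation with the carbon-sulfur double bond should also be lost as C8 pyramidalizes, and that loss should add to the barrier. The forecaster concluded that the cyclopentyl member would have the lower barrier, and it guessed the size of the gap.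

For the energies, the level is ωB97M-V/def2-TZVP//B3LYP-D3(BJ)/def2-SVP in the gas phase and the energies are given in electronic energy, unless something else is named; a barrier is counted from the separated molecules. On the order of the two members, the blind forecast that the cyclopentyl member would have the lower barrier does not hold: the barrier in electronic energy above the separated molecules at ωB97M-V/def2-TZVP//B3LYP-D3(BJ)/def2-SVP in the gas phase for the cyclopentyl member, 21.2 kcal/mol, is higher than that for the 3-nitrophenyl member, 19.6 kcal/mol. The blind forecast of 2.5 kcal/mol for the gap by which the cyclopentyl member would lie below the other, both barriers taken in electronic energy above the separated molecules at ωB97M-V/def2-TZVP//B3LYP-D3(BJ)/def2-SVP in the gas phase, came out 4.1 kcal/mol too large.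

What has the change on C8 done to the barrier, from one member to the other? The barrier in electronic energy above the separated molecules at ωB97M-V/def2-TZVP//B3LYP-D3(BJ)/def2-SVP in the gas phase of the 3-nitrophenyl member lies 1.6 kcal/mol below that of the cyclopentyl member.

Now look inside each transition state. By bond order is meant the Wiberg bond order in the IAO basis, by charge the IAO charge, at B3LYP-D3(BJ)/def2-SVP. The varied group stands on C8. The bond to ask about is C8-C5, and then O1-C6. What about the charges on the reacting carbons? Taking all of these at once, the two members are about the same in the share of its change in bond order that C8-C5 has made, the share of its change in bond order that O1-C6 has made, the charge on C8, the charge on C5 and the charge on C6, all at the transition state. And the position on the path? The transition state is early in both members. Which atom remains? The oxygen that closes onto C6. The calculation has -0.67 e on O1 at the transition state of the 3-nitrophenyl member and -0.69 e on O1 at the transition state of the cyclopentyl member.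

Where does each member end up? The reaction energy in electronic energy between the separate, relaxed molecules of the two sides at ωB97M-V/def2-TZVP//B3LYP-D3(BJ)/def2-SVP in the gas phase for the cyclopentyl member, -54.9 kcal/mol, is lower than that for the 3-nitrophenyl member, -52.4 kcal/mol. One more pair of barriers remains for you to weigh. The barrier in electronic energy above the separated molecules at B3LYP-D3(BJ)/def2-SVP in the gas phase for the cyclopentyl member, 11.6 kcal/mol, and that for the 3-nitrophenyl member, 10.8 kcal/mol, are about the same.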